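`Br[C:3]#[N+:7][O-:1].C[Si](C)(C)[C:6](C)=[CH2:9]>>C[Si](C)(C)[C@@:6]1(C)[O:1][N:7]=[C:3](Br)[CH2:9]1`

`Br[C:3]#[N+:7][O-:1].CN(C)C(=O)[C:6](C)=[CH2:9]>>CN(C)C(=O)[C@@:6]1(C)[O:1][N:7]=[C:3](Br)[CH2:9]1`

Taken from left to right as drawn, each of the two reactions is a 1,3-dipolar cycloaddition of a nitrile oxide to an alkene.

One change separates the two: the trimethylsilyl member has a trimethylsilyl group on C6 where the dimethylcarbamoyl member has a dimethylcarbamoyl group. Note for later: the group is bonded straight to C6, through silicon in the trimethylsilyl member and through the carbonyl carbon in the dimethylcarbamoyl member, and C6 is an atom whose bonds change. It stays on C6 on both sides of each reaction. The left-hand side of each reaction has two molecules. One is the bromo nitrile oxide: bromine on C3, C3 triple-bonded to N7, and N7 bonded to O1, with a formal plus charge on N7 and a formal minus charge on O1. The other is the alkene: C6 double-bonded to the methylene end C9, with a methyl group on C6 beside the varied group. The right-hand side has one molecule, a five-membered ring of O1, N7, C3, C9 and C6. For both members, C3-C9 forms and O1-C6 forms. C9-C6 drops to a single bond, and C3-N7 is drawn as a double bond on the right. The formal charges are gone.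

Gas phase and electronic energy are common to the four reaction energies; both reaction energies are defined alike: the difference between the separate, relaxed molecules of the two sides, with the left-hand side subtracted; the four numbers rest on the structures optimised at B3LYP-D3(BJ)/def2-SVP; which member has the lower, that is the more negative, reaction energy is said only for differences above 1.0 kcal/mol.

At M06-2X/def2-TZVP the reaction energy of the trimethylsilyl member is -54.1 kcal/mol and that of the dimethylcarbamoyl member -55.4 kcal/mol, so that the dimethylcarbamoyl member lies 1.3 kcal/mol lower.

The reaction energies at ωB97M-V/def2-TZVP are -58.3 kcal/mol (the trimethylsilyl member) and -59.7 kcal/mol (the dimethylcarbamoyl member); the difference comes to 1.4 kcal/mol, and the lower value belongs to the dimethylcarbamoyl member.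

The difference, the dimethylcarbamoyl member's reaction energy less the trimethylsilyl member's, is itself a reaction energy: that of a formal exchange, the dimethylcarbamoyl member's reaction run forwards and the trimethylsilyl member's run backwards.

The trimethylsilyl member's reaction energy shifts by -4.2 kcal/mol between M06-2X/def2-TZVP and ωB97M-V/def2-TZVP; the dimethylcarbamoyl member's shifts by -4.3 kcal/mol; with its sign, the difference is -1.3 kcal/mol before and -1.4 kcal/mol after the change, 0.1 kcal/mol apart.

For this class the count runs over 935 pairs, which draw on 1,017 reactions: a reaction energy shifts by 4.2 kcal/mol in the median, a difference by 0.3 kcal/mol (sizes only); eight in ten differences change by 0.6 kcal/mol at most; 644 pairs can be ranked at M06-2X/def2-TZVP, and at ωB97M-V/def2-TZVP the ranking is unchanged in 606, reversed in none and lost, as too close, in 38; the pairs counted for the class include this pair.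

In the case of one more pair from this class, the difference at M06-2X/def2-TZVP is kept as the estimate at ωB97M-V/def2-TZVP, with 0.6 kcal/mol either way covering eight cases out of ten; in 606 of the 644 ranked pairs the lower member stays the same; single reaction energies are shifted at least twice as much, 4.2 kcal/mol against 0.3 kcal/mol in the median; whether either level is right in itself, these counts do not say.

Held against that rule, this pair's difference changes by 0.1 kcal/mol, within the rule's 0.6 kcal/mol; the dimethylcarbamoyl member stays the lower member, at M06-2X/def2-TZVP and at ωB97M-V/def2-TZVP.

How often such an estimate holds was counted on some computed cases of the class; for further cases it may hold less often.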